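Given `C[Si](C)(C)O[C:8]1=[CH:5][CH2:2][N:9]=[N:6][C@H:7]1C`, how high is the barrier to the Z-alkene, and how high to the E-alkene, when this ring expels its two nitrogen atoms?

Let us draw it out on the board before anything else. We count round the ring: C8, C5, C2, N9, N6, C7, and back to C8, six atoms in all. C8 and C5 share the ring's carbon-carbon double bond, and N6 and N9 share the nitrogen-nitrogen double bond. C8 carries the oxygen with its trimethylsilyl group. C7 carries a methyl group and is the one stereocentre of the ring. C2 is a methylene, between C5 and N9.

Now we write the change as a whole: `C[Si](C)(C)O[C:8]1=[CH:5][CH2:2][N:9]=[N:6][C@H:7]1C>>C[Si](C)(C)O/[C:8](=[CH:7]\C)[CH:5]=[CH2:2].[N:6]#[N:9]`. We read off what has to happen. Two bonds break, C7-N6 and C2-N9, and the two nitrogen atoms leave as one molecule. C7-C8 rises to a double bond. C5-C2 rises to a double bond. C8-C5 drops to a single bond. N9-N6 becomes the triple bond of dinitrogen. What remains is a diene with the oxygen on C8.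

Here is the fork. That list of bonds serves both paths, and what separates them is the geometry of the new C7-C8 double bond. One path ends at `C=C/C(=C/C)O[Si](C)(C)C`, the Z-alkene; the other ends at `C=C/C(=C\C)O[Si](C)(C)C`, the E-alkene.

Three questions go on the board. How far have the two carbon-nitrogen bonds stretched at each transition state? Is one of them further gone than the other? And what barrier does each path have from the common starting point?

To talk about how far a bond has come we need a yardstick, and the bond orders are of Wiberg's kind, in the IAO basis, at B3LYP-D3(BJ)/def2-SVP.

We take the Z-alkene path to its saddle point, which has C7-N6 at 1.87 Å and C2-N9 at 1.79 Å at the Z-alkene transition state. As for progress, C7-N6 and C2-N9 are about equally far along at the Z-alkene transition state.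

Now we walk the E-alkene path to its saddle point, which has C7-N6 at 1.88 Å and C2-N9 at 1.83 Å at the E-alkene transition state. Here too, C7-N6 and C2-N9 are about equally far along at the E-alkene transition state.

Next come the heights of these two saddle points. Barriers are counted from the reactant at its lowest located minimum; unless something else is named they are given in electronic energy, in the gas phase, at ωB97M-V/def2-TZVP//B3LYP-D3(BJ)/def2-SVP. With both saddle points on the board, going from the Z-alkene path to the E-alkene path raises the barrier in electronic energy above the reactant at its lowest located minimum at ωB97M-V/def2-TZVP//B3LYP-D3(BJ)/def2-SVP in the gas phase by 5.7 kcal/mol, from 12.6 kcal/mol to 18.3 kcal/mol. Reading the two barriers, the Z-alkene path is favoured over the E-alkene path, of the paths computed.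

What do the saddle points show when we set them beside each other? We look at the bond that goes to C2. C2-N9 at the Z-alkene transition state, 1.79 Å, is shorter than that bond at the E-alkene transition state, 1.83 Å. For the other measures we have at hand, the two paths are about the same in the C7-N6 distance, the share of its change in bond order that C7-N6 has made and the share of its change in bond order that C2-N9 has made, all at the transition state.

What of the two product sides, with dinitrogen gone? The reaction energy in electronic energy between the separate, relaxed molecules of the two sides at ωB97M-V/def2-TZVP//B3LYP-D3(BJ)/def2-SVP in the gas phase on the E-alkene path, -35.1 kcal/mol, is higher than that on the Z-alkene path, -36.7 kcal/mol.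

One last pair of barriers goes on the board: the barrier in electronic energy above the reactant at its lowest located minimum at B3LYP-D3(BJ)/def2-SVP in the gas phase on the Z-alkene path, 9.2 kcal/mol, is lower than that on the E-alkene path, 14.6 kcal/mol.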